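Notes to self on this step. Reactant end, every bond still as drawn: `C[C:2](C)=[N+:5]=[N-:8].C[C:9](C)=[CH:3]OC(F)(F)F>>C[C:2]1(C)[N:5]=[N:8][C:9](C)(C)[CH:3]1OC(F)(F)F`

As drawn, from left to right, this step is a 1,3-dipolar cycloaddition of a diazo compound to an alkene.

Left partner, `C[C:2](C)=[N+:5]=[N-:8]`: C2 carries two methyl groups and a double bond to N5, N5 has the formal plus charge, and the terminal N8 has the formal minus charge. Other partner, `C[C:9](C)=[CH:3]OC(F)(F)F`: C9 carries two methyl groups and a double bond to C3, and C3 carries one hydrogen and the trifluoromethoxy group, attached through its oxygen. The product side, `C[C:2]1(C)[N:5]=[N:8][C:9](C)(C)[CH:3]1OC(F)(F)F`, has no formal charges left. It is a five-membered ring. Walking round it from C2 gives N5, N8, C9, C3 and then C2 again.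

Now the two sides against each other. C2-C3 is a new bond and N8-C9 is a new bond, so two bonds form and the ring closes. C2-N5 drops to a single bond. C3-C9 drops to a single bond. Each methyl pair stays on its carbon, so C2 and C9 end up as ring carbons with four single bonds each. C3 ends up between C2 and C9, with the trifluoromethoxy group still on it. All atoms of both partners stay in the product.

Things to chase along the path: where the transition state lies, how high it stands, and how far the two forming bonds have come there.

Ground rules for everything below: unless something else is named, an energy here is an electronic energy at B3LYP-D3(BJ)/def2-SVP in the gas phase and a barrier is counted from the complex of the two partners. For the bonds, by bond order is meant the Wiberg bond order in the IAO basis, by charge the IAO charge.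

Where on the path does the transition state lie? 38% of the stretch of the path in which the bonds change lies before the transition state. The bonds to look at there are C2-C3 and N8-C9: at 38% of the stretch of the path in which the bonds change, the electronic energy at B3LYP-D3(BJ)/def2-SVP in the gas phase is 18.4 kcal/mol above the complex of the two partners, with C2-C3 at 2.26 Å (bond order 0.32), N8-C9 at 2.26 Å (0.28).

How high is that saddle point? It carries a barrier that comes to 18.4 kcal/mol above the complex of the two partners, in electronic energy at B3LYP-D3(BJ)/def2-SVP in the gas phase. Beside it stands a barrier that comes to 18.9 kcal/mol above the complex of the two partners, in electronic energy at ωB97M-V/def2-TZVP//B3LYP-D3(BJ)/def2-SVP in the gas phase.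

Is the transition state early or late, going by C2-C3 and N8-C9? Early or late is judged here by the bond orders: on average the two forming bonds have come 32% of their way at the transition state (early under 40%, late over 60%), which makes it early; the place on the way, in per cent of the stretch, is a second measure. The path has a single stage.

Then C2-C3 and N8-C9 once again: at 76% of the stretch of the path in which the bonds change, the electronic energy at B3LYP-D3(BJ)/def2-SVP in the gas phase is 0.9 kcal/mol below the complex of the two partners, with C2-C3 at 1.83 Å (bond order 0.81), N8-C9 at 1.89 Å (0.71).

The path goes on beyond the point at 76% of that stretch: the energy there is still 26.5 kcal/mol above the minimum at the product end of the path. The step has a reaction energy of -27.4 kcal/mol between the minima at the two ends of the path, in electronic energy at B3LYP-D3(BJ)/def2-SVP in the gas phase. This step's reaction energy is better taken from ωB97M-V/def2-TZVP, which on the same geometries gives -37.6 kcal/mol.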